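What sits at the reacting atoms of `O=[S@:1](c1ccccc1)[O:4][CH2:5][C:6](C(F)(F)F)=[CH2:2]`? Sulfur S1 is a stereocentre as drawn and bears a phenyl ring, a doubly bonded oxygen and the singly bonded oxygen O4. O4 links S1 to the methylene carbon C5. C5 is joined to C6, and C6 carries a trifluoromethyl group and a double bond to the terminal methylene carbon C2.

Where does the drawing lead? The step as drawn runs `O=[S@:1](c1ccccc1)[O:4][CH2:5][C:6](C(F)(F)F)=[CH2:2]>>O=[S:1](c1ccccc1)([CH2:2][C:6](C(F)(F)F)=[CH2:5])=[O:4]`.

The step drawn here, read from left to right, is a [2,3] rearrangement of an allyl sulfinate to an allyl sulfone.

How are the two atoms that become bonded placed in the reactant? S1 and C2 share no bond there. The chain between them runs through O4, C5 and C6.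

Which bonds change? The carbon-oxygen bond C5-O4 breaks, and C2-S1 forms as a new bond between sulfur and the methylene end of the alkene. Within the carbon chain, C2-C6 drops to a single bond and C6-C5 rises to a double bond. O4-S1 rises to a double bond. At the saddle point the reacting atoms S1, O4, C5, C6 and C2 form a ring of five atoms.

What is new in the product? In `[CH2:5]=[C:6]([CH2:2][S:1](=O)(=[O:4])c1ccccc1)C(F)(F)F`, S1 bears two doubly bonded oxygens and the methylene carbon C2, and the drawing marks it as a stereocentre no more. C2 now links S1 to C6, and C5 is the terminal methylene carbon on C6.

Both barriers are electronic energies in the gas phase, counted from the reactant at its lowest located minimum, on geometries from B3LYP-D3(BJ)/def2-SVP. -0.6 kcal/mol: by so much this step's barrier moves from B3LYP-D3(BJ)/def2-SVP, 39.0 kcal/mol, to ωB97M-V/def2-TZVP, 38.4 kcal/mol. Eight of ten of the 98 steps of its class computed alike show a move between -0.7 kcal/mol and +1.6 kcal/mol, with a median of +0.7 kcal/mol: this step lies inside that span. In size the class's median move, +0.7 kcal/mol, stays under the allowance, so the allowance matters more; take what B3LYP-D3(BJ)/def2-SVP gives for the barrier of a next step computed alike, add the class's median, and the result estimates the ωB97M-V/def2-TZVP barrier within an allowance of 1.4 kcal/mol: of the steps counted, eight of ten or more bear that out. By themselves this step's two barriers differ by 0.6 kcal/mol; with the median added the sum reads 39.7 kcal/mol and misses by 1.3 kcal/mol: within the allowance; for this one step adding the median widens the miss. None of the 98 steps counted is this step.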